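`C[C@@H:1]1[O:3][C:6](=O)[CH2:2]1`

Which of the bonds C2-C6, C1-O3, C1-C2 and C6-O3 are broken and which gain order in `C[C@@H:1]1[O:3][C:6](=O)[CH2:2]1>>C[CH:1]=[CH2:2].O=[C:6]=[O:3]`, and what barrier does the step have? This step is classed by the bonds that change in it: a carbon-carbon bond breaks, a carbon-oxygen bond breaks, a carbon-carbon single bond becomes a double bond and a carbon-oxygen single bond becomes a double bond; the other members are steps that start from one molecule, taken from two public data sets and computed anew, that share this pattern. The sorting looks at the changing bonds and at which of them share an atom, at nothing beyond in the molecule; the members hold up to 9 non-hydrogen atoms.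

The reactant is a beta-lactone, a four-membered ring of C1, O3, C6 and C2. C1 is a stereocentre that carries the methyl group and one hydrogen, and it is bound to O3 and C2. C2 is a ring methylene group between C1 and C6. C6 is the carbonyl carbon of the lactone: it bears a doubly bound oxygen outside the ring and single bonds to O3 and C2. Two opposite edges of the ring are lost: C2-C6 breaks and C1-O3 breaks. C1-C2 rises to a double bond, and C6-O3 rises to a double bond. At the saddle point the reacting atoms C1, C2, C6 and O3 form a ring of four atoms. The one molecule gives two: propene, in which C1 is no longer a stereocentre and C2 is a terminal methylene group, and carbon dioxide, in which C6 bears two doubly bound oxygens, O3 being one of them.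

The two barriers are taken from the minimum at the reactant end of the path; one level serves throughout, B3LYP-D3(BJ)/def2-SVP in the gas phase, for geometries and harmonic frequencies too; in this class one molecule passes through the saddle point. To the electronic barrier is added the change in zero-point energy, the energy that a molecule's vibrations keep even at absolute zero. This step's barrier: 37.1 kcal/mol in electronic energy, 34.3 kcal/mol with zero-point energy; the correction is -2.8 kcal/mol. -3.1 kcal/mol is the median correction over 90 of the class's steps, and -4.0 kcal/mol to -2.4 kcal/mol holds four in five of them; the step told here lies inside that range. The rule to carry over: electronic barrier less 3.1 kcal/mol gives the barrier with zero-point energy, within 0.9 kcal/mol for at least four in five counted steps. Checked on this step itself: 34.0 kcal/mol from the rule, 34.3 kcal/mol from the calculation, a distance of 0.3 kcal/mol, inside the margin.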